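In `C/[N:1]=[C:8](\CC#N)[O:5][c:4]1ccccc1`, N1 carries a methyl group and is double-bonded to C8. C8 also bears a methylene group with the cyano group on it. O5 joins C8 by a single bond to C4, a carbon of an unsubstituted phenyl ring. The other side of the arrow is the amide `C[N:1]([C:8](CC#N)=[O:5])[c:4]1ccccc1`. As drawn, from left to right, this step is a Chapman rearrangement. Reactant and product are isomers. Between the two drawings, C4 passes from O5 to N1. C4-N1 forms and C4-O5 breaks. O5-C8 rises to a double bond, and C8-N1 drops to a single bond. On the reactant side, C4 is bonded to O5 and two ring carbons; on the product side, it is bonded to N1 and those two ring carbons. In the product, N1 has three carbon partners: the methyl carbon, C8 and C4. O5 has C8 as its one partner. Every barrier here is an electronic energy at B3LYP-D3(BJ)/def2-SVP; barriers are heights above the reactant at its lowest located minimum; a solvent model enters by single points alone, on the geometries optimised in the gas phase. This step's barrier stands at 42.5 kcal/mol in the gas phase and at 41.5 kcal/mol in a conductor-like polarizable continuum model of acetonitrile; the shift with the change of medium is -1.0 kcal/mol. Across the 151 steps counted in this class, the shift of the barrier has -2.1 kcal/mol as its median and -3.5 kcal/mol to -1.1 kcal/mol as the span of eight in ten; this step belongs to those counted and lies above that span. As for a further step of this class, the estimate of the barrier in the conductor-like model of acetonitrile is the value in the gas phase less 2.1 kcal/mol; the margin that goes with the estimate is 1.4 kcal/mol, the farthest that the span runs from its median; no error of a continuum model is in that margin, only the spread of the shift; with 1.4 kcal/mol of margin on 2.1 kcal/mol, eight cases of ten share the sign of the shift, while its size runs from -3.5 kcal/mol to -1.1 kcal/mol. With this step's own numbers the rule reads 42.5 kcal/mol less 2.1 kcal/mol, or 40.4 kcal/mol, and the calculation in the conductor-like model of acetonitrile has 41.5 kcal/mol, a distance of 1.1 kcal/mol, inside the margin; had nothing been taken off, only 1.0 kcal/mol would lie between the two: this step is served better without the rule; the margin goes by the span's longer side, so a step past the end that lies nearer the median may still be inside it.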